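What can you say about this barrier before anything is computed for this molecule? Hold that question for a moment, and start where you start with a new reaction: with the two drawings.

The reactant is `Oc1c[nH]c(O)c1O`, and with labels on the reacting atoms it reads `O[c:8]1[c:3](O)[c:1](O)[nH][cH:5]1`. You see a five-membered ring made of four carbons and one nitrogen. Three of the carbons, C1, C3 and C8, carry a hydroxyl group. C5 carries a hydrogen, and so does the nitrogen. Walk round the ring: the nitrogen is joined to C1, then come C3, C8 and C5, and C5 is joined to the nitrogen again.

Now the product, `O[C:8]1=[C:3](O)[C@:1]2(O)N[C@H:5]12`. What is new? C1 and C5, the two carbons that flank the nitrogen, are now bonded to one another. C1-C5 forms, and nothing in the drawings breaks. Which rings does that leave you with? C1, C5 and the nitrogen make a three-membered ring. C1, C3, C8 and C5 make a four-membered ring, and the two rings are joined along the new bond. The double bond of the product is drawn between C3 and C8, both still with their hydroxyl groups.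

How high is the climb to such a product? Before the answer you need the convention: energies are given in electronic energy at ωB97M-V/def2-TZVP//B3LYP-D3(BJ)/def2-SVP in the gas phase, unless something else is named, and a barrier is counted from the minimum at the reactant end of the path. For this reaction the calculation finds an 84.5 kcal/mol barrier in electronic energy above the minimum at the reactant end of the path at ωB97M-V/def2-TZVP//B3LYP-D3(BJ)/def2-SVP in the gas phase. And where does the path end? The product side comes with a reaction energy of 61.9 kcal/mol in electronic energy between the minima at the two ends of the path at ωB97M-V/def2-TZVP//B3LYP-D3(BJ)/def2-SVP in the gas phase.

Now go back to the opening question and put these two energies out of your mind. Is there a set of related reactions to lean on? What makes them one class, and over which reactions is it counted?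

The members of the class share this much: C1-C5 forms, and C1-C3 and C3-C8 and C8-C5 change their bond order, from one reactant molecule, in the RGD1 data set, computed anew at B3LYP-D3(BJ)/def2-SVP. Nothing else is shared by rule. The numbers of the class are counted over the 37 reactions of this class from the RGD1 data set that we have computed anew, each with a path of our own that joins its two ends.

The number to start from is a median barrier of the class of 84.2 kcal/mol in electronic energy above the minimum at the reactant end of the path. Keep in mind that this is a median of a set. How wide is the spread around it? At one end stands a 10th-percentile barrier of the class of 80.1 kcal/mol, at the other a 90th-percentile barrier of the class of 96.4 kcal/mol. The reaction energies of the same set have a median reaction energy of the class of 66.3 kcal/mol in electronic energy.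

What does the card say for our molecule when our molecule is taken out of the count? Here the class card's estimate of 83.5 kcal/mol for the barrier in electronic energy above the minimum at the reactant end of the path at ωB97M-V/def2-TZVP//B3LYP-D3(BJ)/def2-SVP in the gas phase, made without this reaction, came out 1.0 kcal/mol too low. How far can you trust such a number in other cases? The test over the set yields a mean absolute error of 6.6 kcal/mol for the card's own estimate of the barrier in electronic energy (the median of the other members), each member left out in turn, and for 16% of the members the left-out estimate lies within two kcal/mol of the calculated barrier.

The same game can be played with geometry. How far apart are the two carbons at the top of the path? The set has a median C1-C5 length of 1.88 Å at the transition states of the class. For our reaction, the class card's estimate of 1.88 Å for C1-C5 at the transition state, made without this reaction, came out 0.05 Å too short. The optimised saddle point itself has C1-C5 at 1.93 Å at the transition state.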